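The structures of `COC(=O)[C:3]1=[C:6](C(F)(F)F)[CH2:7][N:8]=[N:2][CH2:5]1>>COC(=O)[C:3]([C:6](C(F)(F)F)=[CH2:7])=[CH2:5].[N:8]#[N:2]` place an ester group on C3 and a trifluoromethyl group on C6, and these two carbons are joined by the ring double bond. The reactant is a six-membered ring with two adjacent nitrogen atoms. C5 is a methylene group bonded to C3, and C7 is a methylene group bonded to C6. These methylene carbons carry the nitrogens, N2 on C5 and N8 on C7, and N2 and N8 are joined by a double bond. Neither substituent stands directly on a carbon that loses nitrogen: the ester group is on the neighbour of C5, the trifluoromethyl group on the neighbour of C7. C7-N8 thus lies on the trifluoromethyl side of the ring and C5-N2 on the ester side, so the two bonds differ in their surroundings.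

Two bonds break, C7-N8 and C5-N2, and the two nitrogens leave as dinitrogen, in which N2-N8 is a triple bond. The remaining carbon skeleton is an open chain of four carbons, C5, C3, C6 and C7, with the ester group and the trifluoromethyl group on its two inner carbons. In this chain C3-C5 and C7-C6 are double bonds, and C6-C3 is a single bond. The step drawn here, read from left to right, is a retro-Diels-Alder loss of dinitrogen from a 3,6-dihydropyridazine to a diene.

Two conventions apply along the path. Unless something else is named, an energy here is an electronic energy at B3LYP-D3(BJ)/def2-SVP in the gas phase, and a barrier is counted from the minimum at the reactant end of the path. By bond order is meant the Wiberg bond order in the IAO basis, by charge the IAO charge. The path has a single stage.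

Which energy goes with which lengths of C7-N8 and C5-N2 on the climb? 24% into the stretch of the path in which the bonds change, the electronic energy at B3LYP-D3(BJ)/def2-SVP in the gas phase stands at 8.7 kcal/mol above the minimum at the reactant end of the path; C7-N8 is 1.86 Å long (bond order 0.58), C5-N2 is 1.72 Å long (0.68). Where does the transition state lie? The transition state lies at 28% of the stretch of the path in which the bonds change. How far have the bond changes come there? Judged by how far the bond changes have come at the transition state, 39% on average (under 40% early, over 60% late), the transition state is early; the per cent of the stretch says where it lies on the way, which is another measure. How high is the barrier? The climb comes out as a 9.0 kcal/mol barrier in electronic energy above the minimum at the reactant end of the path at B3LYP-D3(BJ)/def2-SVP in the gas phase, beside an 11.2 kcal/mol barrier in electronic energy above the minimum at the reactant end of the path at ωB97M-V/def2-TZVP//B3LYP-D3(BJ)/def2-SVP in the gas phase.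

The bonds C7-N8 and C5-N2 are the ones to read once more, now on the product side of the transition state. 77% into the stretch of the path in which the bonds change, the electronic energy at B3LYP-D3(BJ)/def2-SVP in the gas phase stands at 11.7 kcal/mol below the minimum at the reactant end of the path; C7-N8 is 2.35 Å long (bond order 0.10), C5-N2 is 2.28 Å long (0.11). The point at 77% of that stretch is not the path's end: its energy stands 20.2 kcal/mol above the minimum at the product end of the path. The calculation gives a -31.9 kcal/mol reaction energy in electronic energy between the minima at the two ends of the path at B3LYP-D3(BJ)/def2-SVP in the gas phase. For steps of this kind the more reliable ωB97M-V/def2-TZVP puts the reaction energy about 5 kcal/mol lower than B3LYP-D3(BJ)/def2-SVP does, which would make it about -37 kcal/mol for this step.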